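Which bonds between the labelled atoms have to be made, and which broken, in `C/[N+:6]([CH2-:2])=[CH:3]/C#N.C1CC1[CH:1]=[CH2:9]>>C[N:6]1[CH2:2][CH2:9][C@@H:1](C2CC2)[C@@H:3]1C#N`?

As drawn, from left to right, this step is a 1,3-dipolar cycloaddition of an azomethine ylide to an alkene.

The two new bonds are C3-C1 and C2-C9, each joining a carbon of the ylide to a carbon of the alkene. No bond is lost outright. C1-C9 drops to a single bond, and the carbon-nitrogen double bond of the ylide becomes a single bond as well.

What are the two molecules on the left? `[CH2-:2]/[N+:6](C)=[CH:3]\C#N` is the azomethine ylide: N6 carries a methyl group and a formal positive charge, C2 is a methylene end with a formal negative charge, and C3 bears one hydrogen and the cyano group. `[CH2:9]=[CH:1]C1CC1` is the alkene: C1 bears one hydrogen and a cyclopropyl group, and C9 is its methylene end.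

What stands on the right? `CN1CC[C@@H](C2CC2)[C@@H]1C#N` is one neutral molecule built on a saturated ring of five atoms, one of them nitrogen.

How are the atoms arranged in that ring? It runs N6, C2, C9, C1, C3 and back to N6. The cyclopropyl group on C1 and the cyano group on C3 stand on neighbouring ring atoms, and both atoms are drawn as stereocentres.

Each reaction energy is taken between the separate, relaxed molecules of the two sides; one set of geometries, optimised at B3LYP-D3(BJ)/def2-SVP, serves both levels; all energies are electronic energies in the gas phase.

This step's reaction energy is -57.1 kcal/mol at B3LYP-D3(BJ)/def2-SVP and -64.1 kcal/mol at ωB97M-V/def2-TZVP: a shift of -7.0 kcal/mol.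

Within the class, over 449 counted steps, the same change of level shifts the reaction energy by -6.9 kcal/mol in the median, by -8.5 kcal/mol to -5.0 kcal/mol in eight of ten; this step is among those counted and lies inside that span.

For a further step in this class, the class's rule gives its reaction energy at ωB97M-V/def2-TZVP as the one at B3LYP-D3(BJ)/def2-SVP less 6.9 kcal/mol, give or take 1.9 kcal/mol, that span's farthest reach from its median; what the margin covers is the shift's spread among the counted steps, not the error of either level.

For this step the rule yields -57.1 kcal/mol less 6.9 kcal/mol, that is -64.0 kcal/mol; at ωB97M-V/def2-TZVP the calculation gives -64.1 kcal/mol, a gap of 0.1 kcal/mol, inside the margin.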